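The forecaster in this case could see the drawn structures and the list of bonds that change, but no computed energy and no computed distance. The step as drawn is `s1/c(n(c2c1cc(F)c(F)c2)[C@@H](CC)[C@@](OC)([NH2+:1]CCC)[O-:4])=N\C(=O)c1cccc(C(F)(F)F)c1.c1ccc[nH:5][c:7]1=[O:10]>>N(/C(c1cc(C(F)(F)F)ccc1)=O)=c1\n(c2cc(c(cc2s1)F)F)[C@H]([C@@]([OH:4])(OC)[NH:1]CCC)CC.[n:5]1cccc[c:7]1[OH:10]`. In kind, the step is a proton relay through 2-pyridone which converts a zwitterionic tetrahedral adduct into the neutral one.

What the drawing itself offers can be stated plainly. On the left, N1 bears a propyl group and two hydrogens, one of them H1, and carries a formal positive charge. O4 carries a formal negative charge. The carbon that bears N1 and O4 also bears a methoxy group and a carbon with an ethyl group, and that carbon is bonded to the ring nitrogen of a fused sulfur heterocycle with two fluorines on its benzene ring. The partner is a six-membered ring in which N5 bears H5 and the neighbouring C7 bears O10. Two bonds form, O4-H5 and H1-O10. Two bonds break, N1-H1 and N5-H5. On the right, O4 bears the former H5, O10 bears the former H1, and neither molecule has a formal charge.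

The forecaster reasoned that a bare alkoxide beside an ammonium centre should be poorly stabilised in the gas phase. It argued that losing this charge separation should make the step strongly favourable. The forecaster assumed tightly bound partners with little reorganisation needed. The forecaster inferred a barrier figure from these points. The forecaster judged the alkoxide to be the strongest base present. H5 should move to O4 first, the forecaster thought, leaving a pyridonate-like oxygen. That oxygen's growing negative charge should then pull H1 off N1. The forecaster pictured the highest point as coming where H1 begins to leave N1. It expected this point to be early with respect to that transfer, which it also thought strongly favourable. The forecaster concluded that N1-H1 should be moderately stretched and that the H1-O10 contact should be long.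

The source of energies and coordinates is a neural network potential, OrbMol v2. Now the energies: barriers count from the minimum on the reactant side, as gas-phase electronic energy; at the reactant end the molecules form a single complex.

The balance of the step is a -3.0 kcal/mol reaction energy from one end of the path to the other, where the products remain together as one complex. For the climb itself, the calculation yields a 3.6 kcal/mol barrier. The blind guess of 3.0 kcal/mol for the barrier ended up 0.6 kcal/mol too low. The start is one located arrangement of the partners, in one conformer, which need not be the lowest.

Next come the bonds. The bond orders are of Wiberg's kind, by GFN2-xTB. The pair around H5 carries an N5-H5 bond order of 0.34 at the saddle and an O4-H5 bond order of 0.52. The pair around H1 carries an N1-H1 bond order of 0.70 and an H1-O10 bond order of 0.18. Within the partner, the same structure has an O10-C7 bond order of 1.38.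

The distances complete the picture. Around H5, the computed structures give N5-H5 of length 1.05 Å in the path's first minimum, set against an N5-H5 distance of 1.36 Å at the saddle. The bond to O4 appears with an O4-H5 length of 1.13 Å in the transition structure, set beside O4-H5 at 0.99 Å in the path's last minimum. At N1, the computed structures have N1-H1 of length 1.04 Å at the reactant end, and beside it an N1-H1 distance of 1.10 Å at the saddle point. The guess of 1.15 Å for N1-H1 turned out 0.05 Å too long. For the remaining bond, the computed structure has H1-O10 at 1.51 Å at the transition state. The guess of 1.42 Å for H1-O10 ended up 0.09 Å too short. The potential approximates ωB97M-V/def2-TZVPD. To match DFT on similar steps, the energy of the saddle point was lowered by three tenths of a kcal/mol. The electronic energies contain no zero-point energy, and a hydrogen moves in this step.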